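`C[c:4]1[n:8][cH:3][cH:6][n:2][n:9]1.C[C:5](C)=[CH2:10]>>C[C@:4]12[N:8]=[CH:3][C@H:6]([N:2]=[N:9]1)[CH2:10][C:5]2(C)C`

`C[c:4]1[n:8][cH:3][cH:6][n:2][n:9]1.CC(=O)N[C:5](C)=[CH2:10]>>CC(=O)N[C@@:5]1(C)[C@:4]2(C)[N:8]=[CH:3][C@@H:6]([N:2]=[N:9]2)[CH2:10]1`

The pair shown is made of two reactions of a single class: each time, from left to right as drawn, a Diels-Alder reaction of an azine with an alkene or allene.

The one change between the two reactions stands on C5: the methyl member has a methyl group there, and the acetamido member has an acetamido group in its place, bonded to C5 through its nitrogen. On the left-hand side of each reaction stand two molecules. One is a six-membered ring with the ring atoms C4, N8, C3, C6, N2 and N9 in that sequence and a methyl group on C4. The other is an alkene with a C5-C10 double bond, in which C10 is a methylene end and C5 also carries a methyl group beside the varied group. On the right-hand side stands one bicyclic molecule, in which the bridgeheads C4 and C6 are linked through N9 and N2, through N8 and C3, and through C5 and C10. Two bonds form, C4-C5 and C6-C10. The C5-C10 bond drops to a single bond. In the six-membered ring of the left-hand side, N9-N2 and N8-C3 rise to double bonds, and C4-N9, C4-N8, N2-C6 and C3-C6 drop to single bonds. The varied group sits directly on an atom whose bonds change: on an alkene carbon on the left, and on a bridge carbon bonded to C4 and C10 on the right.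

The reaction energies compared are electronic ones, for the gas phase; at neither level is a structure relaxed again: reactants and products stand as optimised at B3LYP-D3(BJ)/def2-SVP; which member has the lower, that is the more negative, reaction energy is said only for differences above 1.0 kcal/mol; for both members the reaction energy is taken between the separate, relaxed molecules of the two sides, right-hand side less left-hand side. The methyl member's reaction energy at B3LYP-D3(BJ)/def2-SVP amounts to -11.2 kcal/mol, the acetamido member's to -9.7 kcal/mol; the two differ by 1.5 kcal/mol, with the methyl member the lower. At B3LYP-D3(BJ)/def2-TZVP the methyl member shows a reaction energy of -5.3 kcal/mol, the acetamido member one of -4.2 kcal/mol, so that the methyl member lies 1.1 kcal/mol lower. Subtracting the methyl member's reaction energy from the acetamido member's gives the energy of a formal exchange: the acetamido member's reaction forwards, the methyl member's backwards. The step from B3LYP-D3(BJ)/def2-SVP to B3LYP-D3(BJ)/def2-TZVP changes the reaction energy of the methyl member by +5.9 kcal/mol and that of the acetamido member by +5.5 kcal/mol; with its sign, the difference is +1.5 kcal/mol before and +1.1 kcal/mol after the change, 0.4 kcal/mol apart. The count for this class covers 319 pairs built from 277 reactions: one reaction energy shifts by 5.9 kcal/mol and a pair's difference by 0.6 kcal/mol (median sizes); in eight pairs out of ten the difference changes by 1.2 kcal/mol at most; for the 233 pairs that can be ranked at B3LYP-D3(BJ)/def2-SVP, the ranking at B3LYP-D3(BJ)/def2-TZVP is the same in 206, reversed in none and too close to call in 27; this pair was itself counted for the class. Looking ahead to the next pair of this class, the difference at B3LYP-D3(BJ)/def2-SVP serves as the estimate at B3LYP-D3(BJ)/def2-TZVP, to within 1.2 kcal/mol eight times out of ten; in 206 of the 233 ranked pairs the lower member stays the same; single reaction energies are shifted at least twice as much, 5.9 kcal/mol against 0.6 kcal/mol in the median; the counts compare one setting with the other and give no verdict on either level. In this pair the difference changes by 0.4 kcal/mol, within the rule's 1.2 kcal/mol; the methyl member stays the lower member, at B3LYP-D3(BJ)/def2-SVP and at B3LYP-D3(BJ)/def2-TZVP.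

How often such an estimate holds was counted on some computed cases of the class; for further cases it may hold less often.

The reaction energies are better taken from ωB97M-V/def2-TZVP, which on the same geometries gives -15.6 kcal/mol for the methyl member and -15.4 kcal/mol for the acetamido member.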